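A: What does it take to carry `C[C:6](=[CH2:9])[CH-:2][N+:4](c1cc(F)cc(F)c1)=[CH2:1]` over into `C[C:6]1=[CH:2][N:4](c2cc(F)cc(F)c2)[CH2:1][CH2:9]1`?

B: Name the step as drawn.

A: The step drawn here, read from left to right, is a 1,5-electrocyclisation of a C-vinyl azomethine ylide.

B: Then read the drawing. What is joined to what?

A: The open chain runs C1, N4, C2, C6, C9, with a methylene group at each end. N4 carries the formal plus and a phenyl ring with two fluorines. C2 carries the formal minus and one hydrogen. C6 carries a methyl group. The product holds a ring of five atoms and neither formal charge.

B: Which bonds have to change?

A: One bond forms, C1-C9. In the same step N4-C1 drops to a single bond, C6-C9 drops to a single bond, and C2-C6 gains double-bond character.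

B: How close do C1 and C9 come at the saddle point, and how far has the new bond come there?

A: Bond orders are Wiberg bond orders in the IAO basis and charges are IAO charges, at B3LYP-D3(BJ)/def2-SVP. The calculation has C1-C9 measuring 2.53 Å at the transition state, with a C1-C9 bond order of 0.41. C1-C9 has covered 29% of the way to its product bond order.

B: And the three bonds that change order?

A: The optimised structure carries an N4-C1 bond order of 1.27, a C2-C6 bond order of 1.45 and a C6-C9 bond order of 1.45.

B: Where between reactant and product does that place it?

A: The transition state is early, and along the path the bonds change in one stage.

B: Do the two methylene ends change their charge on the way there?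

A: One end starts as C1 with a charge of -0.34 e at the reactant end of the path and arrives as C1 with a charge of -0.28 e at the transition state. The other starts as C9 with a charge of -0.36 e at the reactant end of the path and arrives as C9 with a charge of -0.35 e at the transition state.

B: Now the opening question. How high is the climb?

A: Barriers are counted from the reactant at its lowest located minimum; unless something else is named they are given in free energy (low modes after Grimme, 1 M), in the gas phase, at ωB97M-V/def2-TZVP//B3LYP-D3(BJ)/def2-SVP. The calculation puts the step at a barrier above the reactant at its lowest located minimum, in free energy (low modes after Grimme, 1 M) at ωB97M-V/def2-TZVP//B3LYP-D3(BJ)/def2-SVP in the gas phase that comes to 8.0 kcal/mol.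

B: Does a continuum medium move it?

A: At B3LYP-D3(BJ)/def2-SVP, in electronic energy, the SMD (solvation model based on density) continuum model of acetonitrile in place of the gas phase moves the barrier, counted from the reactant at its lowest located minimum, by 0.5 kcal/mol, which counts as about the same. For the other solvent, at B3LYP-D3(BJ)/def2-SVP, in electronic energy, the SMD (solvation model based on density) continuum model of toluene in place of the gas phase moves the barrier, counted from the reactant at its lowest located minimum, by 0.3 kcal/mol, which counts as about the same.

B: Where does the step end?

A: It ends with a reaction energy between the reactant and the product, each at its lowest located minimum, in free energy (low modes after Grimme, 1 M) at ωB97M-V/def2-TZVP//B3LYP-D3(BJ)/def2-SVP in the gas phase that comes to -50.4 kcal/mol.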